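`C/[CH:2]=[N+:6](/C)[O-:4].C[C:9](C(F)(F)F)=[CH2:1]`

Five atoms make up the ring I have to watch: C2, N6 and O4 from one partner, C1 and C9 from the other. I write the step down as drawn: `C/[CH:2]=[N+:6](/C)[O-:4].C[C:9](C(F)(F)F)=[CH2:1]>>C[C@H:2]1[N:6](C)[O:4][CH2:1][C@@:9]1(C)C(F)(F)F`. As drawn, from left to right, this step is a 1,3-dipolar cycloaddition of a nitrone to an alkene.

Now I read the structures, atom by atom. In `C/[CH:2]=[N+:6](/C)[O-:4]`, C2 carries a methyl group and one hydrogen and is double-bonded to N6. N6 also bears a methyl group, holds the positive formal charge and is bonded to O4. O4 carries the negative formal charge. In `C[C:9](C(F)(F)F)=[CH2:1]`, C9 carries a methyl group and the trifluoromethyl group and is double-bonded to C1. C1 is a methylene end. In `C[C@H:2]1[N:6](C)[O:4][CH2:1][C@@:9]1(C)C(F)(F)F`, C2 is bonded to C9, C9 to C1, C1 to O4, O4 to N6 and N6 back to C2, so a five-membered ring closes. The formal charges are gone there.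

I commit to the bond list. Two bonds form: C2-C9 and O4-C1. C2-N6 drops to a single bond. C9-C1 drops to a single bond. N6-O4 is drawn single on both sides. The transition state I am following is the endo one, with the methyl group on the alkene as reference group.

Now the terms for the numbers. Unless something else is named, barriers are counted from the complex of the two partners and given in electronic energy, in the gas phase, at B3LYP-D3(BJ)/def2-SVP. Bond orders are Wiberg bond orders in the IAO basis. The path runs in one stage.

I walk the path now and look at C2-C9 and O4-C1: 51% into the stretch of the path in which the bonds change, the electronic energy at B3LYP-D3(BJ)/def2-SVP in the gas phase stands at 18.8 kcal/mol above the complex of the two partners; C2-C9 is 2.26 Å long (bond order 0.35), O4-C1 is 2.01 Å long (0.42).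

Where does the transition state lie? The transition state lies at 52% of the stretch of the path in which the bonds change. The calculation gives a barrier of 18.9 kcal/mol in electronic energy above the complex of the two partners at B3LYP-D3(BJ)/def2-SVP in the gas phase. Beside it stands a barrier of 22.6 kcal/mol in electronic energy above the complex of the two partners at ωB97M-V/def2-TZVP//B3LYP-D3(BJ)/def2-SVP in the gas phase.

How far have the two forming bonds come at the transition state? The two forming bonds have made 41% of their change in bond order at the transition state, on average: by that measure (under 40% early, over 60% late) it is central; where it lies on the way, in per cent of the stretch, is another measure.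

Do C2-C9 and O4-C1 change together or one after the other? Along the path O4-C1 and C2-C9 change together.

Then I look at C2-C9 and O4-C1 once more: 96% into the stretch of the path in which the bonds change, the electronic energy at B3LYP-D3(BJ)/def2-SVP in the gas phase stands at 6.5 kcal/mol below the complex of the two partners; C2-C9 is 1.74 Å long (bond order 0.86), O4-C1 is 1.52 Å long (0.90). At 96% of that stretch the path is not yet at its end: the energy there lies 10.3 kcal/mol above the minimum at the product end of the path. I note a reaction energy that comes to -16.8 kcal/mol in electronic energy between the minima at the two ends of the path at B3LYP-D3(BJ)/def2-SVP in the gas phase.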